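`[CH2:7]=[N+:8]=[N-:4].Fc1ccc([C:6](c2ccccc2)=[S:5])cc1`

C7-S5 and N4-C6 have to be made in `[CH2:7]=[N+:8]=[N-:4].Fc1ccc([C:6](c2ccccc2)=[S:5])cc1>>Fc1ccc([C@:6]2(c3ccccc3)[N:4]=[N:8][CH2:7][S:5]2)cc1`, but which other bonds must change, and what does each reacting atom carry on either side of the arrow?

The step drawn here, read from left to right, is a 1,3-dipolar cycloaddition of a diazo compound to a thiocarbonyl group. The other way round in which these two partners could join is not computed here, so this calculation says nothing on which way round is preferred.

Take the two molecules in turn. The diazo compound, `[CH2:7]=[N+:8]=[N-:4]`, is a chain of three heavy atoms: C7 carries two hydrogens and a double bond to N8, N8 carries a formal positive charge and a double bond to N4, and the terminal atom N4 carries a formal negative charge. In the thiocarbonyl compound, `Fc1ccc([C:6](=[S:5])c2ccccc2)cc1`, C6 has a double bond to S5 and also carries two aryl rings, a plain phenyl ring and a phenyl ring with a fluorine para to C6.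

Each end of the chain bonds to one atom of the thiocarbonyl group. The methylene carbon C7 bonds to S5, so C7-S5 forms, and the terminal nitrogen N4 bonds to carbon C6, so N4-C6 forms. C7-N8 drops to a single bond, and S5-C6 drops to a single bond.

What is new in the product, `Fc1ccc([C@:6]2(c3ccccc3)[N:4]=[N:8][CH2:7][S:5]2)cc1`, is a ring of C6, N4, N8, C7 and S5, and this ring carries no formal charge. C6 now bears four single bonds, to N4, S5 and the two aryl rings, and it is a stereocentre. S5 now bears C6 and C7, and N4 bears C6 and N8.

Both barriers count from the separated molecules, at B3LYP-D3(BJ)/def2-SVP, with geometries and harmonic frequencies of that level, as ideal gases at 298.15 K and 1 atm each; in this class two molecules meet at the saddle point. Zero-point energy, thermal enthalpy and entropy all change on the way up; the first two changes, and minus the temperature times the third, make the electronic barrier a free energy of activation. This step's barrier: 3.0 kcal/mol in electronic energy, 16.1 kcal/mol in free energy; the correction is +13.1 kcal/mol. +12.4 kcal/mol is the entropy term by itself: where two molecules moved and turned freely, one unit does so at the saddle point, and the rest has become vibration. The median of the corrections over 47 counted steps of this class is +14.4 kcal/mol; between +13.3 kcal/mol and +15.0 kcal/mol lie four of five; the step told here lies under that range. With only the electronic barrier of a further step in hand: add 14.4 kcal/mol, keep 1.1 kcal/mol as margin; at least four of five counted steps lay inside. Applied here the rule yields 17.4 kcal/mol, the calculation 16.1 kcal/mol; that leaves 1.3 kcal/mol, which is outside the margin.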